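`O=[N+]([O-])/[CH:4]=[CH:1]/[CH:8]=[CH2:7].COC(=O)[CH:9]=[CH2:3]`

What does replacing the nitro group on C4 of the diene by a trifluoromethyl group do to the barrier of its cycloaddition to methyl acrylate, and what does it do to the transition state?

The structures as drawn give the starting point. The diene `[CH2:7]=[CH:8]/[CH:1]=[CH:4]/[N+](=O)[O-]` carries the nitro group on C4, and the diene `[CH2:7]=[CH:8]/[CH:1]=[CH:4]/C(F)(F)F` carries the trifluoromethyl group on that same carbon. The partner `[CH2:3]=[CH:9]C(=O)OC` is the same in both reactions, with its ester group on C9 and C3 as its methylene end. Two new bonds form, C4-C9 and C7-C3. The varied group therefore sits directly on a reacting atom, and it ends up on the ring carbon next to the one bearing the ester group. The product in each case contains a six-membered ring.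

The forecaster reasoned that the nitro group would pull electron density out of the diene by conjugation and so lower the occupied level that would have to donate to the acrylate. Part of that conjugation would also be lost as C4 pyramidalized, and that loss should cost energy at the transition state. A nitro dipole beside the ester group was expected to be mildly repulsive. The forecaster thought that the trifluoromethyl group would withdraw only through the sigma bonds, and it reasoned that C4 would then have no conjugation to lose. The forecaster judged this electronic penalty to outweigh any saving from the compact size of the nitro group. The forecaster concluded that the trifluoromethyl diene would have the lower barrier, and it judged how wide the gap would be.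

The level is ωB97M-V/def2-TZVP//B3LYP-D3(BJ)/def2-SVP in the gas phase and the energies are given in electronic energy, unless something else is named; a barrier is counted from the separated molecules. The blind forecast that the trifluoromethyl member would have the lower barrier does not hold: the barrier in electronic energy above the separated molecules at ωB97M-V/def2-TZVP//B3LYP-D3(BJ)/def2-SVP in the gas phase for the trifluoromethyl member, 16.3 kcal/mol, is higher than that for the nitro member, 14.6 kcal/mol. As for the margin, the blind forecast of 2.0 kcal/mol for the gap by which the trifluoromethyl member would lie below the other, both barriers taken in electronic energy above the separated molecules at ωB97M-V/def2-TZVP//B3LYP-D3(BJ)/def2-SVP in the gas phase, came out 3.7 kcal/mol too large. The barrier in electronic energy above the separated molecules at ωB97M-V/def2-TZVP//B3LYP-D3(BJ)/def2-SVP in the gas phase of the trifluoromethyl member lies 1.7 kcal/mol above that of the nitro member.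

The next question concerns the two forming bonds at each transition state. The bond to ask about is C4-C9, which ends at the carbon carrying the varied group, and then C7-C3 at the other end of the diene. In the optimised geometry, C7-C3 at the transition state of the nitro member, 2.10 Å, is shorter than C4-C9, 2.44 Å. Turning to the other member, C4-C9 at the transition state of the trifluoromethyl member, 2.44 Å, is longer than C7-C3, 2.10 Å.

The progress of these bonds comes next, and bond orders are Wiberg bond orders in the IAO basis, at B3LYP-D3(BJ)/def2-SVP. Set side by side, the two members are about the same in the C7-C3 distance, the C4-C9 distance, the mean share of their change in bond order that the two forming bonds have made and the synchronicity, all at the transition state. For the position along the path, the transition state is early in both members.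

At the end of the step, the reaction energy in electronic energy between the separate, relaxed molecules of the two sides at ωB97M-V/def2-TZVP//B3LYP-D3(BJ)/def2-SVP in the gas phase for the trifluoromethyl member, -46.3 kcal/mol, is higher than that for the nitro member, -48.1 kcal/mol. Finally, for the barrier once more, the barrier in electronic energy above the separated molecules at B3LYP-D3(BJ)/def2-SVP in the gas phase for the nitro member, 6.7 kcal/mol, is lower than that for the trifluoromethyl member, 8.2 kcal/mol.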